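As drawn, `C1CC1[N+:8](=[CH2:3])[O-:5].FC(F)(F)[N:4]=[CH2:1]>>FC(F)(F)[N:4]1[CH2:3][N:8](C2CC2)[O:5][CH2:1]1` places a cyclopropyl group on N8 and a trifluoromethyl group on N4, while C1 and C3 are unsubstituted methylene ends, each with two hydrogens. The step drawn here, read from left to right, is a 1,3-dipolar cycloaddition of a nitrone to an imine. The nitrone contributes three reacting atoms in a row: C3, N8 and O5. C3 is double-bonded to N8, which carries the formal positive charge. O5 carries the formal negative charge, is singly bonded to N8 and has no other neighbour. N8 has three neighbours: C3, O5 and one carbon of the cyclopropyl group, a ring of three carbon atoms. The imine contributes two reacting atoms, C1 and N4, joined by a double bond. The other neighbour of N4 is the carbon of the trifluoromethyl group, and that carbon bears three fluorine atoms. Of the five reacting atoms, then, both carbons bear hydrogen atoms alone, the oxygen bears no group, and each nitrogen bears one group, attached through carbon. Two bonds form between the partners. C3-N4 joins the methylene carbon of the nitrone to the nitrogen of the imine, and O5-C1 joins the oxygen of the nitrone to the methylene carbon of the imine. C3-N8 drops to a single bond, and N4-C1 drops to a single bond. N8-O5 is drawn as a single bond on both sides of the arrow. The product carries no formal charges. It contains a ring of five atoms that runs N4, C3, N8, O5, C1 and back to N4. In that ring C3 stands between the two nitrogens, and C1 stands between N4 and O5. The cyclopropyl group remains on N8 and the trifluoromethyl group remains on N4, so each ring nitrogen has three neighbours. The transition state is endo, and at the saddle point the reacting atoms form a ring of five atoms. A bond's progress is the share made of its change in Wiberg bond order from end to end of the path; the energies, electronic, in the gas phase, at B3LYP-D3(BJ)/def2-SVP, count from the complex of the two partners. 11.7 kcal/mol up to the saddle point, -13.4 kcal/mol from end to end of the path. At the saddle point C3-N4 measures 2.03 Å (bond order 0.40) and O5-C1 measures 1.85 Å (bond order 0.52). 46%: so far, on the mean, the two forming bonds have come at the saddle point; over 39 steps of the class, computed alike, the median is 44%, and the middle eight tenths run from 39% to 47%: this step lies at the upper edge of that span, within a point of its end. Halved at the median of their reaction energies, -12.6 kcal/mol, these steps show a median of 43% at the saddle points of the more downhill half and of 46% in the other half: in this class the bonds have come less far at the saddle points of the more downhill steps; this step is of the more downhill half. Three classes, computed alike and ordered by their median reaction energies, each with that median and, behind it, the median of how far the bonds have come at its saddle points: 205 steps of the kind a Curtius rearrangement: -47.6 kcal/mol, 34%; this step's own class, 39 steps: -12.6 kcal/mol, 44%; 175 steps of the kind a 1,5-shift of an acyl group between the two oxygens of an enol ester of a 1,3-dicarbonyl compound: +0.3 kcal/mol, 50%. In this step's class the bonds have come within 5 points of the class's median in eight of ten or more of the steps: so much to allow for on a next step of the class; less far the more downhill that next step is. At the more reliable ωB97M-V/def2-TZVP the median reaction energy for the Curtius rearrangement would be about -56 kcal/mol in place of -47.6 kcal/mol.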